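What can be trusted before any number is the drawing itself: `CC1([C@@]2(C)C[N:3](CCC3CCCCCC3)C[C@@H]1CC2)C.C[CH2:9][Br:8]>>CC1(C)[C@H]2CC[C@]1(C)C[N@@+:3](CCC1CCCCCC1)([CH2:9]C)C2.[Br-:8]`. In the substrate, N3 is a tertiary ring nitrogen with three carbons on it: two ring methylene groups and the methylene of an open two-carbon chain. That chain ends in a seven-membered carbon ring. One ring methylene on N3 is bonded to a carbon bearing a methyl group, the other to a ring methine, and a carbon with two methyl groups bridges those two. In the bromoethane, C9 is a methylene carbon carrying a methyl group and Br8. In kind, the step is a substitution of halide by a tertiary amine. The drawing demands two changes: N3-C9 forms and C9-Br8 breaks. In the product, N3 carries four carbons and a formal positive charge, and Br8 is a bromide ion.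

What does the drawing leave open? How long are these two bonds at the transition state, how much of each is there, which partner gives up electrons, and how high does the barrier lie?

Lengths need a reference. The reactant has C9-Br8 measuring 1.96 Å at the path's reactant end. The saddle point shows N3-C9 measuring 2.02 Å and C9-Br8 at 2.51 Å at the saddle point, and the product has an N3-C9 distance of 1.52 Å at the product end. How much bonding do the saddle-point lengths represent? Here GFN2-xTB provided both the charges and the Wiberg bond orders. The computed saddle point shows a bond order of 0.35 for N3-C9 at the saddle point and a bond order of 0.53 for C9-Br8.

Have electrons moved between the partners? The substrate has given up charge at the transition state, and the bromoethane has taken up charge at the saddle point.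

That leaves the height. For this question, energies are gas-phase electronic energy, measured from the separate molecules, if nothing else is said. OrbMol v2 (a neural network potential) yielded the energies and geometries. This step has a 21.9 kcal/mol barrier. The path was followed from a single starting conformer. The potential approximates ωB97M-V with def2-TZVPD.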